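If I take the same saddle point to other levels of theory, how much does the barrier of this step differ?

Start with the step as drawn: `CC[N+:3](=[CH2:1])[O-:5].O=C[CH:2]=[CH2:6]>>CC[N:3]1[CH2:1][CH2:6][C@H:2](C=O)[O:5]1`. On the left, N3 carries an ethyl group and a formal positive charge, C1 is a methylene end joined to N3, and O5 bears the formal negative charge. In the second molecule, C2 carries the formyl group and C6 is a methylene end. Two bonds form, C1-C6 and O5-C2. C1-N3 drops to a single bond, and C6-C2 drops to a single bond. The product holds a ring of five atoms: N3, C1, C6, C2 and O5, with the formyl group on C2, next to O5.

The step drawn here, read from left to right, is a 1,3-dipolar cycloaddition of a nitrone to an alkene.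

The saddle point and the minima on both sides were optimised at B3LYP-D3(BJ)/def2-SVP, and each other level is a single point on those geometries. The saddle point is exo, with the formyl C=O s-cis to the reacting C6-C2 double bond, and in it the reacting atoms form a ring of five atoms. How high is the climb to it at each level? And how far does each single point stand from the geometry's own level?

Unless something else is named, barriers are counted from the separated molecules and given in electronic energy, in the gas phase, at B3LYP-D3(BJ)/def2-SVP. Taking the geometry's own level as the starting point, this step has a barrier that comes to 2.1 kcal/mol in electronic energy above the separated molecules at B3LYP-D3(BJ)/def2-SVP in the gas phase. A single point with another basis set yields a barrier that comes to 2.0 kcal/mol in electronic energy above the separated molecules at B3LYP-D3(BJ)/6-31G(d)//B3LYP-D3(BJ)/def2-SVP in the gas phase. The next single point changes both the method and the basis set, and there the step has a barrier that comes to 7.0 kcal/mol in electronic energy above the separated molecules at M06-2X/6-311+G(d,p)//B3LYP-D3(BJ)/def2-SVP in the gas phase.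

Now the energy between the two ends of the step, with the ring formed. Here the step has a reaction energy of -28.6 kcal/mol in electronic energy between the separate, relaxed molecules of the two sides at B3LYP-D3(BJ)/def2-SVP in the gas phase. The single point with another basis set yields a reaction energy of -30.6 kcal/mol in electronic energy between the separate, relaxed molecules of the two sides at B3LYP-D3(BJ)/6-31G(d)//B3LYP-D3(BJ)/def2-SVP in the gas phase. The remaining single point yields a reaction energy of -33.1 kcal/mol in electronic energy between the separate, relaxed molecules of the two sides at M06-2X/6-311+G(d,p)//B3LYP-D3(BJ)/def2-SVP in the gas phase.

That leaves your question itself, taken in the same order. Set against B3LYP-D3(BJ)/def2-SVP, B3LYP-D3(BJ)/6-31G(d)//B3LYP-D3(BJ)/def2-SVP moves the barrier, counted from the separated molecules, by 0.1 kcal/mol: the two values count as about the same; both barriers are in electronic energy in the gas phase. Set against B3LYP-D3(BJ)/def2-SVP, M06-2X/6-311+G(d,p)//B3LYP-D3(BJ)/def2-SVP raises the barrier, counted from the separated molecules, by 4.9 kcal/mol; both barriers are in electronic energy in the gas phase.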